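`F[C:7](=[CH2:1])[CH:3]=[O:6].C1C[CH:8]=[CH:9]O1`

The ring of atoms in which the bonds change runs through C1, C7, C3, O6, C8 and C9, six atoms drawn from two molecules: `F[C:7](=[CH2:1])[CH:3]=[O:6].C1C[CH:8]=[CH:9]O1>>F[C:7]1=[CH:3][O:6][C@H:8]2CCO[C@H:9]2[CH2:1]1`. The step drawn here, read from left to right, is a hetero-Diels-Alder reaction of a heterodiene with an alkene. The heterodiene is `[CH2:1]=[C:7](F)[CH:3]=[O:6]`, an unsaturated aldehyde: C1 is its terminal methylene carbon, C7 the carbon that bears the fluorine, C3 the aldehyde carbon and O6 the aldehyde oxygen. Its double bonds lie at C1-C7 and C3-O6. The alkene is `[CH:8]1=[CH:9]OCC1`, a five-membered cyclic enol ether whose double bond is C9-C8. The ring oxygen sits on C9, and a ring methylene group sits on C8. The product side holds one molecule, `F[C:7]1=[CH:3][O:6][C@H:8]2CCO[C@H:9]2[CH2:1]1`, a bicycle in which a new six-membered ring is fused to the five-membered ring at C8 and C9. C1-C9 forms, joining the methylene end of the heterodiene to the alkene carbon that bears the ring oxygen. O6-C8 forms, joining the aldehyde oxygen to the other alkene carbon. C1-C7, C3-O6 and C9-C8 each drop to a single bond, and C7-C3 rises to a double bond, which carries the fluorine at C7. C8 and C9 each bear one hydrogen in the product and are drawn as stereocentres. Both reaction energies are taken between the separate, relaxed molecules of the two sides, the reactant side's energy being taken off the product side's; geometries, harmonic frequencies and energies are all computed at B3LYP-D3(BJ)/def2-SVP in the gas phase; the class is one in which two molecules become one. This step has an electronic reaction energy of -29.6 kcal/mol; with zero-point energy it stands at -24.3 kcal/mol: a correction of +5.3 kcal/mol. Every vibration keeps some energy even at absolute zero, its zero-point energy; where two molecules join, part of their translation and rotation turns into new vibrations, which add to the product side's zero-point energy. Class aside, over 22,029 computed steps in which two molecules become one, none larger than 28 non-hydrogen atoms, the correction has a median of +4.5 kcal/mol, and four in five lie between +3.4 kcal/mol and +5.6 kcal/mol; for a step whose class is not counted, that gives: electronic reaction energy plus 4.5 kcal/mol, margin 1.1 kcal/mol. That margin comes from the classes counted, most of them cycloadditions, and holds less often outside them. +5.3 kcal/mol is the median correction of 174 counted steps of this one class; four in five of them lie from +4.9 kcal/mol to +6.0 kcal/mol; this step lies inside that range. On a further step of the class the estimate of the reaction energy with zero-point energy is its electronic reaction energy plus 5.3 kcal/mol, give or take 0.7 kcal/mol, as far as that range reaches from the median; such a margin covers the correction alone and says nothing of how accurate either reaction energy is. For this step the count of molecules alone leads to -25.1 kcal/mol, the calculation to -24.3 kcal/mol: a gap of 0.8 kcal/mol, inside the count's margin of 1.1 kcal/mol. With the class's median, -29.6 kcal/mol plus 5.3 kcal/mol, the estimate for this step, -24.3 kcal/mol, meets the computed value to the tenth; of the two the class's rule lands nearer.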